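A: The forecaster saw the structures and the bonds that change, and it saw no number of the calculation. The step as drawn: `C[C:10]1=[CH:8][C@H:5]2[C:11](=O)[O:9][C@@H:3]1[CH:1]=[C:4]2C1CC1>>C[c:10]1[cH:8][cH:5][c:4](C2CC2)[cH:1][cH:3]1.O=[C:11]=[O:9]`.

B: Read it off for me. What is bonded to what on the left?

A: The left side is a bridged bicycle with C3 and C5 as its bridgeheads. Three two-atom bridges join them: C1 and C4 with their double bond, C8 and C10 with theirs, and O9 and C11 as the lactone link. The methyl group stands on C10 and the cyclopropyl group on C4. On the right stand a benzene ring that carries both groups and a separate small molecule. C3-O9 and C5-C11 break.

B: The step drawn here, read from left to right, is a retro-Diels-Alder loss of carbon dioxide from the bicyclic adduct of a 2-pyrone and an alkyne. What did the forecaster make of the energy of this step?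

A: The forecaster reasoned that a very large driving force would pull the transition state toward the reactant side. The forecaster argued that two sigma bonds would still have to stretch past their normal lengths before the ring could gain its stabilization. The forecaster concluded that the barrier would be set by that stretching.

B: And the two breaking bonds, would they stretch alike?

A: The forecaster thought C3-O9 the weaker and more polar bond. It reasoned that C3 could carry positive character and that the diene fragment would delocalize it. The forecaster expected C5-C11 to be somewhat less stretched, with the ester carbon bending toward linearity. Both distances should lie close together.

B: And the overall look of the transition state?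

A: The forecaster pictured it as roughly midway in geometric terms. It concluded that the transition state would be central rather than late.

B: Now the calculation. What follows is free energy (harmonic, 1 atm) at M06-2X/def2-TZVP on geometries from B3LYP-D3(BJ)/def2-SVP in the gas phase wherever nothing else is named, with each barrier counted from the reactant at its lowest located minimum. What separates the two sides?

A: For the whole step the calculation gives a reaction energy in free energy (harmonic, 1 atm) between the separate, relaxed molecules of the two sides at M06-2X/def2-TZVP//B3LYP-D3(BJ)/def2-SVP in the gas phase that comes to -57.2 kcal/mol.

B: How high is the climb, and what kind of path leads over it?

A: The saddle point carries a single imaginary frequency of 499i cm-1, and the path has a single stage. The climb comes out as a barrier in free energy (harmonic, 1 atm) above the reactant at its lowest located minimum at M06-2X/def2-TZVP//B3LYP-D3(BJ)/def2-SVP in the gas phase that comes to 17.2 kcal/mol. The blind forecast of 27.0 kcal/mol for the barrier in free energy (harmonic, 1 atm) above the reactant at its lowest located minimum at M06-2X/def2-TZVP//B3LYP-D3(BJ)/def2-SVP in the gas phase was 9.8 kcal/mol too high.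

B: Take the carbon-carbon bond of the bridge.

A: The computed path has C5-C11 measuring 1.55 Å at the reactant end of the path and then C5-C11 measuring 1.70 Å at the transition state. The forecast of 2.12 Å for C5-C11 was 0.42 Å too long.

B: And the carbon-oxygen bond of the same bridge?

A: Here the optimised structures give C3-O9 measuring 1.47 Å at the reactant end of the path and then C3-O9 measuring 1.95 Å at the transition state. The forecast of 2.20 Å for C3-O9 was 0.25 Å too long.

B: One convention: charges are IAO charges and bond orders are Wiberg bond orders in the IAO basis, at B3LYP-D3(BJ)/def2-SVP. How far have the two bonds come?

A: The computed structure carries a C5-C11 bond order of 0.70 at the transition state beside a C3-O9 bond order of 0.44. C5-C11 has made 24% of its change in bond order, and C3-O9 has made 51% of its change in bond order. The two breaking bonds have made 37% of their change in bond order on average.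

B: What does the motion over the saddle point look like?

A: Of the stretching of the two breaking bonds in the imaginary mode, C3-O9 makes up 64%.

B: And the ring and the departing unit?

A: Around the ring the structure has a C3-C1 bond order of 1.21 at the transition state and a C8-C10 bond order of 1.71. The departing unit has an O9-C11 bond order of 1.40. The blind forecast that the transition state would be central does not hold: this is an early transition state.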